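`C[NH:5][CH2:7][N:8](N)[CH3:6]`

The bonds to be made and broken all run between C6, C7, N5 and N8 in `C[NH:5][CH2:7][N:8](N)[CH3:6]>>N[N:8]=[CH2:7].C[NH:5][CH3:6]`. Sorted by what happens to the bonds, this step stands with steps that start from one molecule, from a public data set, recomputed at one level, in which likewise a carbon-nitrogen bond forms, two carbon-nitrogen bonds break and a carbon-nitrogen single bond becomes a double bond. For the class it counts which bonds change and which of them share an atom, nothing else in the molecule; no member has more than 10 non-hydrogen atoms.

The starting molecule is `C[NH:5][CH2:7][N:8](N)[CH3:6]`, a single molecule with three nitrogens and three carbons. At its centre stands the methylene carbon C7, which bears two hydrogens and links the nitrogens N5 and N8. N5 carries one hydrogen and an unlabelled methyl group beside its bond to C7. N8 has three neighbours and no hydrogen: C7, the methyl carbon C6 and an unlabelled amino group, whose nitrogen is the third nitrogen of the molecule. C6 has three hydrogens, and N8 is its one heavy neighbour.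

In this step the methyl carbon C6 changes nitrogen: C6-N8 breaks and C6-N5 forms. In the same step C7-N5 breaks, which divides the molecule in two, and C7-N8 rises to a double bond. At the saddle point the reacting atoms C6, N5, C7 and N8 form a ring of four atoms. Two molecules result: `N[N:8]=[CH2:7]`, where N8 now bears the amino group and a double bond to the methylene end C7, and `C[NH:5][CH3:6]`, where N5 now bears two methyl groups and its hydrogen.

One level throughout, B3LYP-D3(BJ)/def2-SVP, geometries and harmonic frequencies included; 298.15 K, an ideal gas at 1 atm; in this class one molecule passes through the saddle point; each barrier is taken from the minimum at the reactant end of the path. A free energy of activation holds more than the electronic barrier: the changes in zero-point energy and thermal enthalpy, and the entropy change times minus the temperature. This step has an electronic barrier of 85.4 kcal/mol; in free energy it stands at 82.0 kcal/mol: a correction of -3.4 kcal/mol. One molecule keeps its translation and nearly all its rotation: the entropy term alone comes to -0.1 kcal/mol. In the 156 steps counted for this class the median correction is -1.9 kcal/mol, four in five from -3.6 kcal/mol to -0.6 kcal/mol; this step's correction lies inside that range. With only the electronic barrier of a further step in hand: take off 1.9 kcal/mol, keep 1.7 kcal/mol as margin; at least four of five counted steps lay inside. Applied here the rule yields 83.5 kcal/mol, the calculation 82.0 kcal/mol; that leaves 1.5 kcal/mol, which is inside the margin.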